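`c1ccc(O[C:5]([CH:4]=[C:1]=[O:9])=[O:8])cc1.FC(F)C[CH:10]=[O:2]`

Start with the ketene partner. Its end carbon, C1, carries O9 and is double-bonded to C4, a carbon with one hydrogen. C4 is joined to C5, the carbonyl carbon of a phenyl ester, so C5 holds the carbonyl oxygen O8 and the phenoxy group. The other partner is an aldehyde: C10 carries O2 through a double bond, along with one hydrogen and a methylene group, and that methylene group is joined to a difluoromethyl group. The change as drawn is `c1ccc(O[C:5]([CH:4]=[C:1]=[O:9])=[O:8])cc1.FC(F)C[CH:10]=[O:2]>>FC(F)C[C@@H:10]1[O:8][C:5](Oc2ccccc2)=[CH:4][C:1](=[O:9])[O:2]1`.

Now read the two sides against each other. O8, the ester carbonyl oxygen, ends up on the aldehyde carbon, so O8-C10 is a new bond. O2, the aldehyde oxygen, ends up on the ketene carbon, so C1-O2 is a new bond as well. Two bonds form and none breaks. The rest is a shuffle of double bonds. C5-C4 rises to a double bond, so C5 keeps the phenoxy group and becomes an alkene carbon. O8-C5 drops to a single bond, C4-C1 drops to a single bond, and C10-O2 drops to a single bond. C1 remains a carbonyl carbon, now bonded to O2. C10 becomes an acetal carbon that holds O8, O2, one hydrogen and the fluorinated side chain. The product `O=C1C=C(Oc2ccccc2)O[C@@H](CC(F)F)O1` is a six-membered ring of four carbons and two oxygens. How high is the barrier to this step?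

Energies are electronic, at B3LYP-D3(BJ)/def2-SVP; the barrier is counted from the complex of the two partners; each number in a solvent rests on single points at the gas-phase geometries and is set against the gas phase; 0.5 kcal/mol or less counts as about the same. For this step the calculation finds a barrier of 6.5 kcal/mol in the gas phase. The conductor-like model raises the barrier by 0.7 kcal/mol in acetonitrile and raises it by 0.4 kcal/mol in toluene: the second counts as about the same as in the gas phase. SMD leaves the barrier unchanged to the tenth of a kcal/mol in acetonitrile and lowers it by 0.1 kcal/mol in toluene: both count as about the same as in the gas phase. Between the conductor-like model and SMD the barrier differs most for acetonitrile: by 0.7 kcal/mol, SMD's being the lower. By charge is meant the IAO charge. The labelled atoms as drawn are C1, C4, C5 and O8 and O9 of the ketene partner and C10 and O2 of the aldehyde, and at them O8-C10 and C1-O2 form, C5-C4 rises to a double bond, and O8-C5, C4-C1 and C10-O2 drop to single bonds. The labelled atoms bear about as much charge, whatever its sign, at the transition state as at the reactant end of the path. In every 100 steps computed alike whose labelled atoms bear about as much charge, signs aside, at the transition state, acetonitrile in the conductor-like model lowers the barrier in 46, raises it in 18 and leaves it about the same in 36: this step belongs to the 18 with the higher barrier; in SMD acetonitrile leaves this step's barrier about the same.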